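What sits on the atoms that must react? In `C[C:2](C)=[N+:8]=[N-:9]` C2 carries two methyl groups, and N9 is the terminal atom of the chain C2, N8, N9. In `CC(C)[C:5]#[C:3]C` the triple bond C5-C3 carries an isopropyl group on C5 and a methyl group on C3. The drawn product is `CC(C)[C:5]1=[C:3](C)[N:9]=[N:8][C:2]1(C)C`. As drawn, from left to right, this step is a 1,3-dipolar cycloaddition of a diazo compound to an alkyne.

Which bonds have to change? C2-C5 forms and N9-C3 forms. C2-N8 drops to a single bond, and C5-C3 drops to a double bond. The product holds a five-membered ring.

What can be reasoned from the drawing alone? The forecaster reasoned that the two methyl groups on C2 would make the diazo compound a better nucleophilic partner. It expected the alkyl groups on C5 and C3 to make the triple bond a poorer acceptor. The forecaster judged that the electronic match would be only moderate. It expected the isopropyl group beside a new quaternary centre to push the barrier up. The forecaster mistakenly thought the lost translational and rotational freedom would push it up as well: that loss raises the barrier in free energy, not the one in electronic energy being forecast. For the overall energy, the forecaster reasoned that two pi bonds would be traded for two new sigma bonds. It expected a strongly favourable step, and it thought the neighbouring alkyl groups would trim that somewhat.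

Before any number, what exactly is being counted? The setting, unless another is named: electronic energy, ωB97M-V/def2-TZVP//B3LYP-D3(BJ)/def2-SVP, the gas phase, with a barrier measured from the separated molecules.

The calculation places the saddle point at a barrier of 15.5 kcal/mol above the separated molecules, in electronic energy at ωB97M-V/def2-TZVP//B3LYP-D3(BJ)/def2-SVP in the gas phase. The blind forecast of 21.0 kcal/mol for the barrier in electronic energy above the separated molecules at ωB97M-V/def2-TZVP//B3LYP-D3(BJ)/def2-SVP in the gas phase turned out 5.5 kcal/mol too high.

But which barrier is that? Term by term, the climb comes out as a barrier of 16.7 kcal/mol above the separated molecules, in electronic energy with zero-point energy at ωB97M-V/def2-TZVP//B3LYP-D3(BJ)/def2-SVP in the gas phase. The enthalpy of activation is the difference in enthalpy between the saddle point and the separated molecules. For this step the enthalpy gives a barrier of 16.0 kcal/mol above the separated molecules, in enthalpy at ωB97M-V/def2-TZVP//B3LYP-D3(BJ)/def2-SVP in the gas phase. Free energy brings a barrier of 30.0 kcal/mol above the separated molecules, in free energy (harmonic, 1 atm) at ωB97M-V/def2-TZVP//B3LYP-D3(BJ)/def2-SVP in the gas phase. What of the low modes? Their treatment leads to a barrier of 30.2 kcal/mol above the separated molecules, in free energy (low modes after Grimme, 1 atm) at ωB97M-V/def2-TZVP//B3LYP-D3(BJ)/def2-SVP in the gas phase. And the standard state? The harmonic treatment now stands at a barrier of 28.1 kcal/mol above the separated molecules, in free energy (harmonic, 1 M) at ωB97M-V/def2-TZVP//B3LYP-D3(BJ)/def2-SVP in the gas phase. Its counterpart is a barrier of 28.3 kcal/mol above the separated molecules, in free energy (low modes after Grimme, 1 M) at ωB97M-V/def2-TZVP//B3LYP-D3(BJ)/def2-SVP in the gas phase.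

What if the method changes? Level after level on the same structures (the saddle point and the minima on both sides, from B3LYP-D3(BJ)/def2-SVP), the barrier in electronic energy above the separated molecules in the gas phase reads 12.7 kcal/mol at B3LYP-D3(BJ)/def2-SVP, 15.3 kcal/mol at M06-2X/6-311+G(d,p), 14.5 kcal/mol at M06-2X/6-31G(d), 12.6 kcal/mol at PBE0-D3(BJ)/def2-SVP and 15.5 kcal/mol at ωB97M-V/def2-TZVP. Taken singly, going from B3LYP-D3(BJ)/def2-SVP to M06-2X/6-311+G(d,p)//B3LYP-D3(BJ)/def2-SVP, in electronic energy in the gas phase, raises the barrier, counted from the separated molecules, by 2.6 kcal/mol. Likewise, going from B3LYP-D3(BJ)/def2-SVP to M06-2X/6-31G(d)//B3LYP-D3(BJ)/def2-SVP, in electronic energy in the gas phase, raises the barrier, counted from the separated molecules, by 1.8 kcal/mol. The remaining comparison is this: going from B3LYP-D3(BJ)/def2-SVP to PBE0-D3(BJ)/def2-SVP//B3LYP-D3(BJ)/def2-SVP, in electronic energy in the gas phase, moves the barrier, counted from the separated molecules, by 0.1 kcal/mol: the two values count as about the same.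

Does a surrounding continuum alter the climb? For toluene, going from the gas phase to a conductor-like polarizable continuum model of toluene at B3LYP-D3(BJ)/def2-SVP, in electronic energy, moves the barrier, counted from the separated molecules, by 0.8 kcal/mol: the two values count as about the same. A second model gives this: going from the gas phase to the SMD (solvation model based on density) continuum model of toluene at B3LYP-D3(BJ)/def2-SVP, in electronic energy, raises the barrier, counted from the separated molecules, by 1.5 kcal/mol. For acetonitrile, going from the gas phase to a conductor-like polarizable continuum model of acetonitrile at B3LYP-D3(BJ)/def2-SVP, in electronic energy, raises the barrier, counted from the separated molecules, by 1.5 kcal/mol. Its second model agrees in direction: going from the gas phase to the SMD (solvation model based on density) continuum model of acetonitrile at B3LYP-D3(BJ)/def2-SVP, in electronic energy, raises the barrier, counted from the separated molecules, by 1.6 kcal/mol.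

Where does the step lead? The two sides differ by a -58.4 kcal/mol reaction energy between the separate, relaxed molecules of the two sides, in electronic energy at ωB97M-V/def2-TZVP//B3LYP-D3(BJ)/def2-SVP in the gas phase. The blind forecast of -45.0 kcal/mol for the reaction energy in electronic energy between the separate, relaxed molecules of the two sides at ωB97M-V/def2-TZVP//B3LYP-D3(BJ)/def2-SVP in the gas phase turned out 13.4 kcal/mol too high. A second count yields a -54.1 kcal/mol reaction energy between the minima at the two ends of the path, in electronic energy at ωB97M-V/def2-TZVP//B3LYP-D3(BJ)/def2-SVP in the gas phase. A third count yields a -48.5 kcal/mol reaction energy between the minima at the two ends of the path, in electronic energy at B3LYP-D3(BJ)/def2-SVP in the gas phase.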